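Four bonds change in `CO[C:2]1=[N:6][C@H:9](C(C)=O)[CH2:7]1>>CO[C:2](/[N:6]=[CH:9]\C(C)=O)=[CH2:7]`: C7-C9 breaks, C7-C2 rises to a double bond, N6-C9 rises to a double bond, and C2-N6 drops to a single bond. The step drawn here, read from left to right, is a four-electron ring opening of a 1-azetine. The reactant, `CO[C:2]1=[N:6][C@H:9](C(C)=O)[CH2:7]1`, is a four-membered ring whose atoms run C2, N6, C9 and C7, with C7 closing back onto C2. The ring holds one double bond, between C2 and N6. The other three ring bonds, N6-C9, C7-C9 and C7-C2, are single as drawn.

Each ring atom has its own substitution. C2 carries a methoxy group, attached through its oxygen, and bears no hydrogen. N6 carries no substituent. C9 is the one stereocentre of the reactant: it bears an acetyl group, attached through the carbonyl carbon, and one hydrogen. C7 is a methylene group with two hydrogens and no other substituent. The acetyl group therefore stands directly on one end of the breaking bond, C9. The other end, C7, has no group of its own, and its ring neighbour C2 bears the methoxy group.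

The product, `[CH2:7]=[C:2](/[N:6]=[CH:9]\C(C)=O)OC`, is an open chain with no ring left in it. Its backbone runs C7, C2, N6, C9, and double and single bonds alternate along those four atoms. C7 is now a methylene end, doubly bonded to C2. C2 is singly bonded to N6, and N6 is doubly bonded to C9. C7 and C9, bonded to each other in the reactant, stand at the two ends of this chain, so the step opens the ring between them. No bond forms between atoms that were unbonded in the reactant, and no hydrogen changes its place. C9 keeps its hydrogen and its acetyl group, and C2 keeps its methoxy group, so both groups sit on the chain of four atoms in the product.

How far a bond has come means the share that it has made of its change in Wiberg bond order between the path's two ends; energies are electronic, at B3LYP-D3(BJ)/def2-SVP, in the gas phase, counted from the minimum at the reactant end of the path. The barrier comes to 32.2 kcal/mol, the reaction energy to +8.1 kcal/mol. The saddle point has C7-C9 at 2.18 Å (bond order 0.50). At the saddle point the breaking bond has come 53% of its way; its class, 284 steps computed alike, has a median of 46%, with eight of ten from 44% to 50%: this step lies over the upper end of that span. These steps split at their median reaction energy, -6.2 kcal/mol: the more downhill half has its saddle points at a median of 45%, the other half at 47%: in this class the bonds have come less far at the saddle points of the more downhill steps; this step is of the less downhill half. Three classes, computed alike and ordered by their median reaction energies, each with that median and, behind it, the median of how far the bonds have come at its saddle points: 65 steps of the kind a loss of carbon dioxide from a dioxazolone to an isocyanate (the Lossen type): -46.0 kcal/mol, 45%; 614 steps of the kind a hetero-Diels-Alder reaction of a diene with a heterodienophile: -15.4 kcal/mol, 43%; this step's own class, 284 steps: -6.2 kcal/mol, 46%. Within 4 points of the median of this step's class: there lie eight of ten or more of its steps, and so much a next step of the class has to allow for; less far the more downhill that next step is.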